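The forecaster saw the two drawn structures, the list of bonds that change, and the name of the method and the medium; it saw no energy, no optimised geometry and no bond order. The reactant `[CH2:9]=[C:8](C)N[C@@H:5](C)[CH:2]=O` carries an aldehyde carbon, C2, on the stereogenic carbon C5. The nitrogen links C5 to the alkene carbon C8, and C8 is doubly bonded to the terminal methylene carbon C9. In the product `C[C@@H:5]1N[C@:8]1(C)[CH2:9][CH:2]=O` the aldehyde carbon stands on C9, and C5, C8 and the nitrogen make up a three-membered ring. Read off the drawings, C5-C2 breaks, C2-C9 forms and C5-C8 forms, while C8-C9 drops to a single bond. The labelled reaction is `C[C:8](N[C@@H:5](C)[CH:2]=O)=[CH2:9]>>C[C@:8]1([CH2:9][CH:2]=O)N[C@H:5]1C`. The four reacting atoms C2, C5, C8 and C9 must therefore come into one ring at the saddle point.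

The forecaster mistakenly reasoned that a formyl carbon would be a poor migrating group, since its bonding electrons were thought to be tightly bound and hard to share between two carbons; in fact formyl groups generally migrate well, as the carbonyl π system helps them to bridge. It reasoned that C2 would have to bridge C5 and C9 while C5 and C8 would have to approach each other in the same motion. The cost of the small ring was expected to be paid at the saddle point, ahead of any completed bond. Some relief was expected from the nitrogen, which the forecaster thought would feed electron density toward C9 and ease the attachment of C2 there. The forecaster assumed that the aldehyde could take up negative character on C2 as the old bond lengthened. With no driving force in view, the forecaster concluded that the barrier should lie above that of ordinary pericyclic steps. For the geometry, the forecaster pictured a stretched breaking bond and expected the new bond to C9 to be still longer than it. The structure as a whole was expected to lie midway between the two ends of the path.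

The optimised saddle point answers the question of geometry. It is characterised by a single imaginary frequency of 682i cm-1, and within that mode C5-C2 makes up 58% of the stretching of the three forming and breaking bonds in the imaginary mode. The bond that gives way starts from C5-C2 measuring 1.53 Å at the reactant end of the path, and the stretch comes out as C5-C2 measuring 1.96 Å at the transition state. On this distance, the forecast of 2.10 Å for C5-C2 is 0.14 Å longer than the calculated value and counts as a hit. The next bond to ask about is the one that receives the aldehyde carbon. The saddle point has C2-C9 measuring 1.64 Å, set against C2-C9 measuring 1.51 Å at the product end of the path. The blind forecast of 2.20 Å for C2-C9 at the transition state is 0.56 Å longer than the calculated value. The ring-closing contact completes the set of three distances, with C5-C8 measuring 1.96 Å.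

How far each bond has come is a matter of bond order, and a convention is needed for that: charges are IAO charges and bond orders are Wiberg bond orders in the IAO basis, at B3LYP-D3(BJ)/def2-SVP. By this count C2-C9 has covered 76% of the way to its product bond order at the transition state, whereas C5-C2 has covered 45% of the way to its product bond order and C5-C8 has covered 28% of the way to its product bond order. The former double bond shows a C8-C9 bond order of 1.10. In the calculation the path runs in one stage, with a synchronicity of 0.74 at the transition state. As a whole, on average the three forming and breaking bonds stand at 50% of their change in bond order at the transition state. Regarding the place of the saddle point along the path, the blind forecast that the transition state would be central holds: the saddle point is central.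

The energies remain, and their convention comes in now: what follows is electronic energy at ωB97M-V/def2-TZVP on geometries from B3LYP-D3(BJ)/def2-SVP in the gas phase wherever nothing else is named, with each barrier counted from the minimum at the reactant end of the path. Between the two minima the calculation gives a 6.0 kcal/mol reaction energy in electronic energy between the minima at the two ends of the path at ωB97M-V/def2-TZVP//B3LYP-D3(BJ)/def2-SVP in the gas phase. The geometry level itself yields a 70.0 kcal/mol barrier in electronic energy above the minimum at the reactant end of the path at B3LYP-D3(BJ)/def2-SVP in the gas phase. A second functional on the same structures returns a 68.3 kcal/mol barrier in electronic energy above the minimum at the reactant end of the path at M06-2X/def2-TZVP//B3LYP-D3(BJ)/def2-SVP in the gas phase. The reference value for the climb is a 68.4 kcal/mol barrier in electronic energy above the minimum at the reactant end of the path at ωB97M-V/def2-TZVP//B3LYP-D3(BJ)/def2-SVP in the gas phase. Against this height, the blind forecast of 56.0 kcal/mol for the barrier in electronic energy above the minimum at the reactant end of the path at ωB97M-V/def2-TZVP//B3LYP-D3(BJ)/def2-SVP in the gas phase lies 12.4 kcal/mol under the calculated value.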